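Start with the drawing. The starting material `COC1=C(OC)[C@H]([Si](C)(C)C)C1=O` is a four-membered ring ketone with one double bond in the ring. In the labelled structure `CO[C:2]1=[C:3](OC)[C@H:7]([Si](C)(C)C)[C:5]1=O`, C5 carries the carbonyl oxygen and is bonded to C2 and C7. C2 and C3 share the ring double bond, and each carries a methoxy group. C7 is the saturated ring carbon, with one hydrogen and a trimethylsilyl group on it. That puts the silicon-bearing carbon beside the carbonyl carbon on one side and beside a methoxy-bearing carbon on the other.

Both paths change the same bonds, written here for the Z-alkene path: `CO[C:2]1=[C:3](OC)[C@H:7]([Si](C)(C)C)[C:5]1=O>>CO[C:2](/[C:3](OC)=[CH:7]/[Si](C)(C)C)=[C:5]=O`. The C5-C7 bond breaks and the ring opens. C3-C7 rises to a double bond, C2-C3 drops to a single bond, and C5-C2 rises to a double bond, leaving C5 as the central carbon of a ketene on C2. The fork lies in the shape of the new alkene. The Z-alkene path ends at `CO[C:2](=[C:5]=O)/[C:3](=[CH:7]/[Si](C)(C)C)OC`, where the trimethylsilyl group stands across the C3-C7 double bond from C2 and on the same side as the methoxy group on C3. The E-alkene path ends at `CO[C:2](=[C:5]=O)/[C:3](=[CH:7]\[Si](C)(C)C)OC`, where the trimethylsilyl group stands on the same side as C2 and the hydrogen on C7 stands beside the methoxy group on C3.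

From these structures the forecaster reasoned that the opening would be a twisting motion at C7. It reasoned that one group on C7 would have to rotate outward and the other inward. On the Z-alkene path the silyl group would turn outward, and on the E-alkene path it would turn inward. The forecaster thought that a large silyl group should prefer the outward turn. An inward turn would bring it close to the forming ketene and, the forecaster mistakenly thought, to the methoxy group on C2 (which lies across the opening ring from C7 and points away), and the forecaster expected that to cost energy. The forecaster judged that a weak pull from silicon toward the breaking bond would be too small to offset that cost. The forecaster expected that the Z-alkene path would have the lower barrier, and it guessed a definite size for the gap.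

For the energies, unless something else is named, an energy here is an electronic energy at ωB97M-V/def2-TZVP on geometries from B3LYP-D3(BJ)/def2-SVP in the gas phase, and a barrier is counted from the reactant at its lowest located minimum. Concerning the ordering of the two paths, the blind forecast that the Z-alkene path would have the lower barrier does not hold: the barrier in electronic energy above the reactant at its lowest located minimum at ωB97M-V/def2-TZVP//B3LYP-D3(BJ)/def2-SVP in the gas phase on the E-alkene path, 26.7 kcal/mol, is lower than that on the Z-alkene path, 29.1 kcal/mol. The blind forecast of 3.0 kcal/mol for the gap by which the Z-alkene path would lie below the other, both barriers taken in electronic energy above the reactant at its lowest located minimum at ωB97M-V/def2-TZVP//B3LYP-D3(BJ)/def2-SVP in the gas phase, came out 5.4 kcal/mol too large. Reading the two paths side by side, the barrier in electronic energy above the reactant at its lowest located minimum at ωB97M-V/def2-TZVP//B3LYP-D3(BJ)/def2-SVP in the gas phase of the E-alkene path lies 2.4 kcal/mol below that of the Z-alkene path. The E-alkene path is favoured over the Z-alkene path, of the paths computed.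

Next come the two saddle points themselves, the structures in which the ring is caught opening. By bond order is meant the Wiberg bond order in the IAO basis, by charge the IAO charge, at B3LYP-D3(BJ)/def2-SVP. Where along the way does each saddle point sit? The transition state is late in both paths. The atoms at the two ends of the breaking bond, C5 and C7, are the ones to check for charge. The two paths are about the same in the charge on C5 and the charge on C7, all at the transition state.

Each path ends at its own alkene, and the two drawn products differ only in where the silyl group stands on C3-C7. Once the ring has opened, the reaction energy in electronic energy between the separate, relaxed molecules of the two sides at ωB97M-V/def2-TZVP//B3LYP-D3(BJ)/def2-SVP in the gas phase on the E-alkene path, 12.6 kcal/mol, is lower than that on the Z-alkene path, 17.6 kcal/mol. The method used for the geometries gives its own barriers as well. The barrier in electronic energy above the reactant at its lowest located minimum at B3LYP-D3(BJ)/def2-SVP in the gas phase on the Z-alkene path, 25.3 kcal/mol, is higher than that on the E-alkene path, 23.6 kcal/mol.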